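`CO[C@@H]1[C@@H]([N+](=O)[O-])[C@@H:2]2[C:5](=O)[O:1][C@H:3]1[CH:8]=[CH:7]2`

I start at the two bridgeheads. C2 carries the carbonyl carbon C5 and the alkene carbon C7, and its ring neighbour bears the nitro group. C3 carries the ring oxygen O1 and the alkene carbon C8, and its ring neighbour bears the methoxy group. C5 and O1 make up the ester bridge. I write the step down now: `CO[C@@H]1[C@@H]([N+](=O)[O-])[C@@H:2]2[C:5](=O)[O:1][C@H:3]1[CH:8]=[CH:7]2>>O=[C:5]=[O:1].CO[C@@H]1[C@@H]([N+](=O)[O-])[CH:2]=[CH:7][CH:8]=[CH:3]1`.

The step drawn here, read from left to right, is a retro-Diels-Alder loss of carbon dioxide from the bicyclic adduct of a 2-pyrone and an alkene.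

I read the bonds off the drawing. C2-C5 breaks and C3-O1 breaks in the same step. C7-C8 drops to a single bond. C2-C7 rises to a double bond, and C8-C3 does the same. O1-C5 rises to a double bond, and that pair of atoms leaves as carbon dioxide. The carbons with the nitro and methoxy groups stay in the six-membered ring.

Now the cost. The forecaster reasoned that both breaking bonds were polarised and would give way more readily than in an all-carbon case. The forecaster reasoned that two bonds going in one step would still demand real energy. The forecaster expected the step to run downhill. It reasoned that carbon dioxide and a conjugated diene would release energy on leaving the bridge.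

I need a number for the climb. The level is ωB97M-V/def2-TZVP//B3LYP-D3(BJ)/def2-SVP in the gas phase, the energies are given in electronic energy and a barrier is counted from the reactant at its lowest located minimum, unless something else is named. The saddle point stands at a barrier that comes to 40.5 kcal/mol in electronic energy above the reactant at its lowest located minimum at ωB97M-V/def2-TZVP//B3LYP-D3(BJ)/def2-SVP in the gas phase. The blind forecast of 32.0 kcal/mol for the barrier in electronic energy above the reactant at its lowest located minimum at ωB97M-V/def2-TZVP//B3LYP-D3(BJ)/def2-SVP in the gas phase turned out 8.5 kcal/mol too low.

I check the starting point next. The minimum at the reactant end of the path gets a count of its own, a barrier that comes to 40.5 kcal/mol in electronic energy above the minimum at the reactant end of the path at ωB97M-V/def2-TZVP//B3LYP-D3(BJ)/def2-SVP in the gas phase.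

Now I keep the geometries and change the method. Level after level on the same structures (the saddle point and the minima on both sides, from B3LYP-D3(BJ)/def2-SVP), the barrier in electronic energy above the reactant at its lowest located minimum in the gas phase reads 32.8 kcal/mol at B3LYP-D3(BJ)/def2-SVP, 33.0 kcal/mol at B3LYP/6-31G(d), 38.4 kcal/mol at PBE0-D3(BJ)/def2-SVP, 40.5 kcal/mol at ωB97X-D/def2-SVP and 40.5 kcal/mol at ωB97M-V/def2-TZVP. I take each method against the geometry's own level in turn. Set against B3LYP-D3(BJ)/def2-SVP, B3LYP/6-31G(d)//B3LYP-D3(BJ)/def2-SVP moves the barrier, counted from the reactant at its lowest located minimum, by 0.2 kcal/mol: the two values count as about the same; both barriers are in electronic energy in the gas phase. Set against B3LYP-D3(BJ)/def2-SVP, PBE0-D3(BJ)/def2-SVP//B3LYP-D3(BJ)/def2-SVP raises the barrier, counted from the reactant at its lowest located minimum, by 5.6 kcal/mol; both barriers are in electronic energy in the gas phase. Set against B3LYP-D3(BJ)/def2-SVP, ωB97X-D/def2-SVP//B3LYP-D3(BJ)/def2-SVP raises the barrier, counted from the reactant at its lowest located minimum, by 7.7 kcal/mol; both barriers are in electronic energy in the gas phase.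

Solvent comes last, with four shifts to go through. Going from the gas phase to a conductor-like polarizable continuum model of toluene at B3LYP-D3(BJ)/def2-SVP, in electronic energy, moves the barrier, counted from the reactant at its lowest located minimum, by 0.5 kcal/mol: the two values count as about the same. Going from the gas phase to the SMD (solvation model based on density) continuum model of toluene at B3LYP-D3(BJ)/def2-SVP, in electronic energy, moves the barrier, counted from the reactant at its lowest located minimum, by 0.4 kcal/mol: the two values count as about the same. Going from the gas phase to a conductor-like polarizable continuum model of acetonitrile at B3LYP-D3(BJ)/def2-SVP, in electronic energy, lowers the barrier, counted from the reactant at its lowest located minimum, by 1.1 kcal/mol. Going from the gas phase to the SMD (solvation model based on density) continuum model of acetonitrile at B3LYP-D3(BJ)/def2-SVP, in electronic energy, moves the barrier, counted from the reactant at its lowest located minimum, by 0.8 kcal/mol: the two values count as about the same.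

That leaves where the step leads. The path ends with a -6.4 kcal/mol reaction energy in electronic energy between the minima at the two ends of the path at ωB97M-V/def2-TZVP//B3LYP-D3(BJ)/def2-SVP in the gas phase. The geometry's own level gives a -10.8 kcal/mol reaction energy in electronic energy between the minima at the two ends of the path at B3LYP-D3(BJ)/def2-SVP in the gas phase. The step also has a -3.2 kcal/mol reaction energy in electronic energy between the separate, relaxed molecules of the two sides at ωB97M-V/def2-TZVP//B3LYP-D3(BJ)/def2-SVP in the gas phase. The blind forecast of -17.0 kcal/mol for the reaction energy in electronic energy between the separate, relaxed molecules of the two sides at ωB97M-V/def2-TZVP//B3LYP-D3(BJ)/def2-SVP in the gas phase turned out 13.8 kcal/mol too low.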